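What sits on the reacting atoms of `COC(=O)[N-:1]/[N+:8](C)=[N:4]/C.CC(=O)O[CH:7]=[CH2:2]>>COC(=O)[N:1]1[N:8](C)[N:4](C)[CH2:2][C@@H:7]1OC(C)=O`? N1 bears a methoxycarbonyl group and the formal negative charge. Its neighbour N8 bears a methyl group and the formal positive charge, and N4, at the other end of the nitrogen chain, bears a second methyl group. On the alkene, C7 bears an acetoxy group, attached through oxygen, and one hydrogen, while C2 is a methylene end.

As drawn, from left to right, this step is a 1,3-dipolar cycloaddition of an azimine to an alkene.

What is each molecule? The azimine `C/[N:4]=[N+:8](\C)[N-:1]C(=O)OC` is an open chain of three nitrogens with N8 in the middle, joined to N4 by a double bond and to N1 by a single bond. The alkene `[CH2:2]=[CH:7]OC(C)=O` has two carbons in its double bond, C2 and C7. The product `COC(=O)N1[C@@H](OC(C)=O)CN(C)N1C` is a neutral molecule built on one saturated five-membered ring of three nitrogens and two carbons, and the drawing fixes the configuration at its acetoxy-bearing ring carbon.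

Which bonds are new on the product side? N1-C7 forms, joining the nitrogen that carries the methoxycarbonyl group to the carbon that carries the acetoxy group. N4-C2 forms, joining a methyl-bearing nitrogen to the methylene carbon. The ring runs N1, N8, N4, C2, C7 and back to N1.

Which bonds are gone? As drawn, no bond breaks. N4-N8 drops to a single bond, and C2-C7 drops to a single bond. The formal charges of N1 and N8 have no counterpart in the product.

The two levels differ in how the energy is computed, not in the structures: the geometries are those of B3LYP-D3(BJ)/def2-SVP; reaction energies are differences between the separate, relaxed molecules of the two sides; the comparison is of electronic energies in the gas phase.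

At B3LYP/def2-SVP this step's reaction energy is -42.0 kcal/mol; at B3LYP-D3(BJ)/def2-SVP it is -50.1 kcal/mol, a shift of -8.1 kcal/mol.

Over 232 counted steps of this class, the median shift is -9.4 kcal/mol, with eight of ten between -10.9 kcal/mol and -7.8 kcal/mol; this step is among those counted and lies inside that span.

Given a further step of the class, the estimate of the reaction energy at B3LYP-D3(BJ)/def2-SVP is the value at B3LYP/def2-SVP less 9.4 kcal/mol, give or take 1.6 kcal/mol, as far as that span reaches from the median; what the margin covers is the shift's spread among the counted steps, not the error of either level.

On this step: -42.0 kcal/mol less 9.4 kcal/mol gives -51.4 kcal/mol; at B3LYP-D3(BJ)/def2-SVP the calculation gives -50.1 kcal/mol, 1.3 kcal/mol away, inside the margin.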